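`CC(C)/[CH:1]=[S+:8]/[O-:9].Fc1ccccc1[CH:4]=[CH2:7]`

Five atoms make up the ring in which the bonds change: C1, S8 and O9 of `CC(C)/[CH:1]=[S+:8]/[O-:9]`, and C4 and C7 of `Fc1ccccc1[CH:4]=[CH2:7]`. As drawn, C1 carries the isopropyl group and a double bond to S8, S8 bears a formal positive charge, and O9 bears a formal negative charge. C4 carries the fluorophenyl group, and C7 is the methylene end of the double bond C4-C7. The open ends of the two molecules are C1 and O9 on one side, C4 and C7 on the other, and they can meet in two ways.

In one pairing C1-C4 and O9-C7 form, and the substituted carbon C4 ends up bonded to carbon: `CC(C)/[CH:1]=[S+:8]/[O-:9].Fc1ccccc1[CH:4]=[CH2:7]>>CC(C)[C@@H:1]1[S:8][O:9][CH2:7][C@@H:4]1c1ccccc1F`. In the other pairing C1-C7 and O9-C4 form, and C4 ends up bonded to oxygen: `CC(C)/[CH:1]=[S+:8]/[O-:9].Fc1ccccc1[CH:4]=[CH2:7]>>CC(C)[C@@H:1]1[S:8][O:9][C@H:4](c2ccccc2F)[CH2:7]1`. Either way C1-S8 drops to a single bond and C4-C7 drops to a single bond, and the product holds a ring of five atoms with S8 and O9 side by side.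

Each pairing goes by two names, endo and exo, and all four paths share their starting structures. The endo substituted carbon at carbon path ends at `CC(C)[C@@H]1SOC[C@@H]1c1ccccc1F`, the exo substituted carbon at carbon path at `CC(C)[C@H]1SOC[C@@H]1c1ccccc1F`, the exo substituted carbon at oxygen path at `CC(C)[C@H]1C[C@H](c2ccccc2F)OS1`, and the endo substituted carbon at oxygen path at `CC(C)[C@H]1C[C@@H](c2ccccc2F)OS1`.

For the bonds of the ring, the bond orders are of Wiberg's kind, in the IAO basis, at B3LYP-D3(BJ)/def2-SVP. How far have the two new bonds come at each transition state? How high is each barrier? Can one path be named ahead of the others? And what sets the transition states apart?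

Take the endo path that joins C4 to carbon. The calculation locates a saddle point with lengths of 2.31 Å for C1-C4 and 1.99 Å for O9-C7 at the transition state of the endo substituted carbon at carbon path, and the two forming bonds have made 39% of their change in bond order on average. Energies enter at this point: barriers are counted from the separated molecules; unless something else is named they are given in electronic energy, in the gas phase, at ωB97M-V/def2-TZVP//B3LYP-D3(BJ)/def2-SVP. For this path the computed figure is a barrier on the endo substituted carbon at carbon path of 16.1 kcal/mol in electronic energy above the separated molecules at ωB97M-V/def2-TZVP//B3LYP-D3(BJ)/def2-SVP in the gas phase.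

The exo partner makes the same pair of bonds. Its optimised structure has lengths of 2.32 Å for C1-C4 and 2.01 Å for O9-C7 at the transition state of the exo substituted carbon at carbon path, and the two forming bonds have made 38% of their change in bond order on average. This path shows a barrier on the exo substituted carbon at carbon path of 18.5 kcal/mol in electronic energy above the separated molecules at ωB97M-V/def2-TZVP//B3LYP-D3(BJ)/def2-SVP in the gas phase. Set beside each other, the barrier in electronic energy above the separated molecules at ωB97M-V/def2-TZVP//B3LYP-D3(BJ)/def2-SVP in the gas phase on the endo substituted carbon at carbon path, 16.1 kcal/mol, is lower than that on the exo substituted carbon at carbon path, 18.5 kcal/mol.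

The exo path that joins C4 to oxygen brings in the other pair of bonds. Its saddle point has lengths of 2.09 Å for C1-C7 and 2.38 Å for O9-C4 at the transition state of the exo substituted carbon at oxygen path, and the two forming bonds have made 35% of their change in bond order on average. In the calculation this path has a barrier on the exo substituted carbon at oxygen path of 17.5 kcal/mol in electronic energy above the separated molecules at ωB97M-V/def2-TZVP//B3LYP-D3(BJ)/def2-SVP in the gas phase.

The endo partner remains. Its transition state has lengths of 2.11 Å for C1-C7 and 2.48 Å for O9-C4 at the transition state of the endo substituted carbon at oxygen path, and the two forming bonds have made 32% of their change in bond order on average. This path comes to a barrier on the endo substituted carbon at oxygen path of 15.4 kcal/mol in electronic energy above the separated molecules at ωB97M-V/def2-TZVP//B3LYP-D3(BJ)/def2-SVP in the gas phase. Within this pairing, going from the exo substituted carbon at oxygen path to the endo substituted carbon at oxygen path lowers the barrier in electronic energy above the separated molecules at ωB97M-V/def2-TZVP//B3LYP-D3(BJ)/def2-SVP in the gas phase by 2.1 kcal/mol, from 17.5 kcal/mol to 15.4 kcal/mol.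

All four paths now stand side by side, and their barriers span a range of 3.1 kcal/mol between the lowest and the highest value of the barrier in electronic energy above the separated molecules at ωB97M-V/def2-TZVP//B3LYP-D3(BJ)/def2-SVP in the gas phase in the series. Now the two endo paths: the barrier in electronic energy above the separated molecules at ωB97M-V/def2-TZVP//B3LYP-D3(BJ)/def2-SVP in the gas phase of the endo substituted carbon at oxygen path and that of the endo substituted carbon at carbon path lie 0.7 kcal/mol apart, which counts as about the same. On these computed barriers, the endo substituted carbon at oxygen path and the endo substituted carbon at carbon path lie too close to name a winner.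

What, then, of the transition states themselves? As to their place along the path, the transition state is early in all four paths. How evenly do the two new bonds grow on each path? The calculation ranks them: in rising order of the synchronicity at the transition state: the endo substituted carbon at oxygen path, 0.60; the exo substituted carbon at oxygen path, 0.69; the endo substituted carbon at carbon path, 0.89, and the exo substituted carbon at carbon path, 0.90, about the same. Which new bond has come further where C4 meets oxygen? On the exo path, C1-C7 is further along than O9-C4 at the transition state of the exo substituted carbon at oxygen path, and for its partner, at the transition state of the endo substituted carbon at oxygen path, C1-C7 is further along than O9-C4.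

There remains the far side of each path, the four products with their rings closed. For these, in rising order of the reaction energy in electronic energy between the separate, relaxed molecules of the two sides at ωB97M-V/def2-TZVP//B3LYP-D3(BJ)/def2-SVP in the gas phase: the endo substituted carbon at oxygen path, -36.7 kcal/mol, and the exo substituted carbon at oxygen path, -36.5 kcal/mol, about the same; the exo substituted carbon at carbon path, -35.1 kcal/mol, and the endo substituted carbon at carbon path, -34.6 kcal/mol, about the same.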